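In `Cl[C:2]#[N+:5][O-:3].COC[C:9](C(F)F)=[O:1]>>COC[C@@:9]1(C(F)F)[O:3][N:5]=[C:2](Cl)[O:1]1`, a chlorine atom sits on C2 of the nitrile oxide, and C9, the carbonyl carbon of the ketone, carries a methoxymethyl group and a difluoromethyl group. As drawn, from left to right, this step is a 1,3-dipolar cycloaddition of a nitrile oxide to a carbonyl group. The nitrile oxide `Cl[C:2]#[N+:5][O-:3]` is a chain of C2, N5 and O3, with a triple bond between C2 and N5, a formal positive charge on N5 and a formal negative charge on O3. The ketone `COC[C:9](C(F)F)=[O:1]` brings its double bond between C9 and O1. Two bonds form: C2-O1 joins the carbon end of the chain to the carbonyl oxygen, and O3-C9 joins the oxygen end to the carbonyl carbon. O1-C9 drops to a single bond, and C2-N5 is drawn double on the product side. The product `COC[C@@:9]1(C(F)F)[O:3][N:5]=[C:2](Cl)[O:1]1` holds a new five-membered ring of C9, O3, N5, C2 and O1, with no formal charge on N5 or O3. C2 now bears chlorine, O1 and N5, and C9 bears O1, O3 and the two groups of the ketone. Barriers from the separated molecules, in electronic energy, in the gas phase, on geometries optimised at B3LYP-D3(BJ)/def2-SVP. The barrier of this step: 10.4 kcal/mol at M06-2X/def2-TZVP; 6.8 kcal/mol at ωB97M-V/def2-TZVP; the move, -3.6 kcal/mol. Over 69 steps of the class, computed alike, that change has a median of -3.2 kcal/mol; its middle eight tenths run from -3.7 kcal/mol to -2.6 kcal/mol: this step lies inside that span. For a next step computed alike expect the barrier at ωB97M-V/def2-TZVP within 0.6 kcal/mol of its barrier at M06-2X/def2-TZVP plus the class's median: in the class itself that held for eight of ten or more of the steps. With nothing added this step's barriers at M06-2X/def2-TZVP and at ωB97M-V/def2-TZVP lie 3.6 kcal/mol apart; once the median is added the distance is 0.4 kcal/mol (the sum: 7.2 kcal/mol): within the allowance. This step belongs to the 69 steps counted.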